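I start with what sits where. The diene is `CC(=O)O[C:6]([CH:5]=[CH2:7])=[CH2:8]`. An acetoxy group sits on C6, one of its two inner carbons. C5 is the other inner carbon. C8 is the methylene end right beside the acetoxy-bearing carbon, and C7 is the methylene end beyond C5. The other molecule is `CC(=O)OC[CH:9]=[O:4]`. Its carbonyl is C9 and O4, and C9 carries the acetoxymethyl group.

Two bonds form on every path, and a ring of six atoms closes. I see two ways to do that. One way joins C8 to C9 and C7 to O4. That is the meta pair: `CC(=O)O[C:6]([CH:5]=[CH2:7])=[CH2:8].CC(=O)OC[CH:9]=[O:4]>>CC(=O)OC[C@H:9]1[CH2:8][C:6](OC(C)=O)=[CH:5][CH2:7][O:4]1`. Its product is `CC(=O)OC[C@H:9]1[CH2:8][C:6](OC(C)=O)=[CH:5][CH2:7][O:4]1`, where C8 lies between C9 and C6. The other way joins C7 to C9 and C8 to O4. That is the para pair: `CC(=O)O[C:6]([CH:5]=[CH2:7])=[CH2:8].CC(=O)OC[CH:9]=[O:4]>>CC(=O)OC[C@H:9]1[CH2:7][CH:5]=[C:6](OC(C)=O)[CH2:8][O:4]1`. Its product is `CC(=O)OC[C@H:9]1[CH2:7][CH:5]=[C:6](OC(C)=O)[CH2:8][O:4]1`, where C8 lies between O4 and C6. In both drawings C9-O4, C5-C7 and C6-C8 drop to single bonds, and C5-C6 rises to a double bond. Each pair then splits by shape, exo or endo, named by the acetoxymethyl group. I have four paths from the same two molecules: exo meta, endo meta, endo para and exo para. Within a pair the bonds are the same and only the name differs.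

What should one expect from the drawings? The forecaster reasoned that the oxygen on C6 would push electron density onto C8 and leave C7 poor. It reasoned that C9 would be poor and O4 rich. The forecaster argued that joining C8 to C9 and C7 to O4 would give the best pairing, and that both meta paths would sit below both para paths. The forecaster thought that the acetoxymethyl group would be placed best exo in each pair. The forecaster expected a row running from exo meta through endo meta and exo para to endo para.

Now the energies. The setting, unless another is named: electronic energy, ωB97M-V/def2-TZVP//B3LYP-D3(BJ)/def2-SVP, the gas phase, with a barrier measured from the separated molecules. The blind forecast that the barriers would rise in the order the exo meta path, the endo meta path, the exo para path and the endo para path does not hold: in rising order of the barrier in electronic energy above the separated molecules at ωB97M-V/def2-TZVP//B3LYP-D3(BJ)/def2-SVP in the gas phase: the endo meta path, 18.5 kcal/mol; the exo meta path, 22.6 kcal/mol; the endo para path, 23.7 kcal/mol; the exo para path, 25.5 kcal/mol.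

Next I go to the transition states. The transition state is central in all four paths. Charges are IAO charges and bond orders are Wiberg bond orders in the IAO basis, at B3LYP-D3(BJ)/def2-SVP. How far have the forming bonds come? The two forming bonds have made 42% of their change in bond order on average at the transition state of the exo meta path, and the two forming bonds have made 42% of their change in bond order on average at the transition state of the endo meta path. The two forming bonds have made 41% of their change in bond order on average at the transition state of the endo para path, and the two forming bonds have made 42% of their change in bond order on average at the transition state of the exo para path. I take the balance of the two bonds next, path by path. I read a synchronicity of 0.84 at the transition state of the exo meta path and a synchronicity of 0.81 at the transition state of the endo meta path. Beside them I set a synchronicity of 0.86 at the transition state of the endo para path and a synchronicity of 0.85 at the transition state of the exo para path.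

Now the meta pair, endo against exo. The endo meta path is favoured over the exo meta path, of the paths computed, and the barrier in electronic energy above the separated molecules at ωB97M-V/def2-TZVP//B3LYP-D3(BJ)/def2-SVP in the gas phase of the endo meta path lies 4.1 kcal/mol below that of the exo meta path. I line up the two para paths next. The barrier in electronic energy above the separated molecules at ωB97M-V/def2-TZVP//B3LYP-D3(BJ)/def2-SVP in the gas phase of the endo para path lies 5.2 kcal/mol above that of the endo meta path. The barrier in electronic energy above the separated molecules at ωB97M-V/def2-TZVP//B3LYP-D3(BJ)/def2-SVP in the gas phase of the endo meta path lies 7.0 kcal/mol below that of the exo para path.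

I look inside the transition states again. At the transition state of the endo meta path, C8-C9 is further along than C7-O4. Then the two carbons that meet. I find a charge of -0.33 e on C8 at the transition state of the exo meta path and a charge of 0.17 e on C9. Across the fork I find a charge of -0.29 e on C7 at the transition state of the exo para path and a charge of 0.14 e on C9.

A second set of barriers remains. I note a barrier of 11.3 kcal/mol in electronic energy above the separated molecules at B3LYP-D3(BJ)/def2-SVP in the gas phase on the endo meta path. Next comes a barrier of 16.7 kcal/mol in electronic energy above the separated molecules at B3LYP-D3(BJ)/def2-SVP in the gas phase on the exo meta path. Then comes a barrier of 18.2 kcal/mol in electronic energy above the separated molecules at B3LYP-D3(BJ)/def2-SVP in the gas phase on the endo para path. Beside it stands a barrier of 19.1 kcal/mol in electronic energy above the separated molecules at B3LYP-D3(BJ)/def2-SVP in the gas phase on the exo para path.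

That leaves the products. In rising order of the reaction energy in electronic energy between the separate, relaxed molecules of the two sides at ωB97M-V/def2-TZVP//B3LYP-D3(BJ)/def2-SVP in the gas phase: the endo meta path, -31.0 kcal/mol, and the exo meta path, -31.0 kcal/mol, about the same; the endo para path, -29.3 kcal/mol, and the exo para path, -29.3 kcal/mol, about the same. Does the reaction energy go along with the barrier here?

Among the four paths, in every pair that differs in both, the lower barrier in electronic energy above the separated molecules at ωB97M-V/def2-TZVP//B3LYP-D3(BJ)/def2-SVP in the gas phase goes with the lower reaction energy between the separate, relaxed molecules of the two sides; in two further pairs the barrier differs though the reaction energy does not.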